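`N#C[C:7]1=[C:5](c2c(F)c(F)c(F)c(F)c2F)[C@@H:3]2O[C@H:1]1[CH:4]=[CH:9]2`

I start with the groups. The cyano group sits on C7 and the pentafluorophenyl group sits on C5. Those two carbons share a double bond. C7 is bonded to C1, and C5 is bonded to C3. C1 and C3 both hold the bridging oxygen. C1 also holds C4, C3 also holds C9, and C4 and C9 share the second double bond. Here is the step as drawn: `N#C[C:7]1=[C:5](c2c(F)c(F)c(F)c(F)c2F)[C@@H:3]2O[C@H:1]1[CH:4]=[CH:9]2>>N#C[C:7]#[C:5]c1c(F)c(F)c(F)c(F)c1F.o1[cH:3][cH:9][cH:4][cH:1]1`.

The step drawn here, read from left to right, is a retro-Diels-Alder loss of an alkyne from a 7-oxanorbornadiene to a furan.

I read off the two bonds that break: C1-C7 and C3-C5. On the right I see an alkyne, with a triple bond between C7 and C5. I also see a furan ring, closed through C1, C4, C9, C3 and the oxygen.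

Now the expectations from the structures alone. The forecaster expected the fragmentation to be uphill in electronic energy. That should push the transition state toward the product side and make it late. The forecaster thought the barrier would sit in the range of concerted pericyclic fragmentations. It reasoned that the cyano group on C7 would be the stronger acceptor and would polarise the double bond. It expected C5 to carry the larger coefficient in the empty orbital. In the forward cycloaddition the bond to C5 would form first. The forecaster concluded that C1-C7 should break before C3-C5. It judged that both bonds would break through a single transition state with no intermediate, so that the path should run in one stage.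

I commit to walking the path from the reactant end. My yardstick comes first: barriers are counted from the minimum at the reactant end of the path; unless something else is named they are given in electronic energy, in the gas phase, at B3LYP-D3(BJ)/def2-SVP. One convention more: the bond orders are of Wiberg's kind, in the IAO basis.

Where on the stretch does the transition state lie? The transition state comes at 43% of the stretch of the path in which the bonds change. I stop there and check C3-C5 and C1-C7: at 43% of the stretch of the path in which the bonds change the electronic energy at B3LYP-D3(BJ)/def2-SVP in the gas phase is 31.3 kcal/mol above the minimum at the reactant end of the path, with C3-C5 at 2.12 Å (bond order 0.41), C1-C7 at 2.22 Å (0.33).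

Now the position of the saddle point: the blind forecast that the transition state would be late holds: the two breaking bonds have made 61% of their change in bond order at the transition state, on average: by that measure (under 40% early, over 60% late) it is late; where it lies on the way, in per cent of the stretch, is another measure.

How high is that top? The calculation has a barrier in electronic energy above the minimum at the reactant end of the path at ωB97M-V/def2-TZVP//B3LYP-D3(BJ)/def2-SVP in the gas phase that comes to 38.8 kcal/mol. Beside it stands a barrier in electronic energy above the minimum at the reactant end of the path at B3LYP-D3(BJ)/def2-SVP in the gas phase that comes to 31.3 kcal/mol. The blind forecast of 30.0 kcal/mol for the barrier in electronic energy above the minimum at the reactant end of the path at B3LYP-D3(BJ)/def2-SVP in the gas phase was 1.3 kcal/mol too low, which counts as a hit.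

What about the sequence of the two breaking bonds? The blind forecast that C1-C7 would change before C3-C5 along the path has the numbers leaning in its favour: they put C1-C7 ahead, though not by enough on every measure for a firm call.

As for the shape of the whole profile, the forecast that the path would run in one stage holds: the path runs in one stage.

On the other side of the top, I check C3-C5 and C1-C7 once more: at 99% of the stretch of the path in which the bonds change the electronic energy at B3LYP-D3(BJ)/def2-SVP in the gas phase is 20.9 kcal/mol above the minimum at the reactant end of the path, with C3-C5 at 2.71 Å (bond order 0.06), C1-C7 at 2.79 Å (0.04). The point at 99% of that stretch is not the path's end: its energy stands 12.2 kcal/mol above the minimum at the product end of the path. The calculation puts the step at an 8.7 kcal/mol reaction energy in electronic energy between the minima at the two ends of the path at B3LYP-D3(BJ)/def2-SVP in the gas phase.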